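`O=C(c1n2c(n[c:3]1[I:1])S(=O)(=O)CC2)N1CCOCC1.[Cu:4]<-1(<-[n]2ccccc2-c2cccc[n]21)[O:2]C`

The organic partner is a fused imidazole whose carbon C3 holds iodine I1, with a morpholine amide on the ring carbon beside C3 and a sulfone on the other ring. Here is the step, with Cu4 as the copper centre: `O=C(c1n2c(n[c:3]1[I:1])S(=O)(=O)CC2)N1CCOCC1.[Cu:4]<-1(<-[n]2ccccc2-c2cccc[n]21)[O:2]C>>[Cu:4]<-1(<-[n]2ccccc2-c2[n]1cccc2)([c:3]1c(C(N2CCOCC2)=O)n2c(S(=O)(=O)CC2)n1)([I:1])[O:2]C`. The ligands of Cu4 at the start include bipyridine and methoxide. In the drawing Cu4-C3 and Cu4-I1 form, and C3-I1 breaks. The change drawn is an oxidative addition of an aryl halide to a neutral copper complex. The two molecules make up one complex at the start. OrbMol v2 (a neural network potential) gave the geometries and energies. At the start the aryl halide lies beside the complex and is not bound to Cu4, so the barrier holds its whole approach. This is a single step of the cycle, from a complex taken as already formed. All three points were computed with paired spins, as a singlet.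

The forecaster had the structures, the type of step, the method and a remark on the start, and no number. The forecaster read Cu4 as a fairly electron-rich, bent centre, and it reasoned that the strongly donating methoxide oxygen O2 pushed density into the filled metal orbitals and helped them reach the antibonding orbital of C3-I1. It judged the aryl partner very electron-poor, with the sulfone and the amide carbonyl lowering that acceptor orbital and stabilising the negative charge building on C3, and it expected a barrier below that of iodobenzene. It still reasoned that copper parts reluctantly with its filled shell, and that a crowded product with weak bonds to I1 and C3 kept the step uphill with a substantial barrier. It expected the strong bond between the electron-poor aryl group and Cu4, together with the acceptable hold of the soft iodide on the metal, to keep the uphill energy modest, and it allowed for weak contacts in the start that added a little to both energies. For the saddle point it pictured Cu4 reaching C3 and I1 together, fairly late for the metal-carbon contact, with Cu4-C3 almost formed and C3-I1 clearly stretched from its normal length. It granted that the activated carbon might make the saddle point slightly earlier than for a simple aryl iodide, yet it committed to its values.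

Now the calculated side. OrbMol v2 was fitted to ωB97M-V/def2-TZVPD, and a small network trained at this level on similar steps corrected its electronic energies. Energies first, then the contacts around Cu4. Counting starts at the first minimum, in gas-phase electronic energy, save where noted. The step needs a climb of 23.5 kcal/mol in electronic energy to the saddle point. Just one starting arrangement and conformer of the partners was followed. The guess for the barrier in electronic energy, 24.0 kcal/mol, proved 0.5 kcal/mol too high. The correction enters the electronic energy only, and the thermal terms are the potential's own. The profile carries a barrier that comes to 22.5 kcal/mol in free energy (298 K, one atmosphere, Grimme's treatment of low modes). The end lies 15.9 kcal/mol above the start in electronic energy, and in free energy at 298 K, the end minus the start is 15.2 kcal/mol. The forecast of 5.0 kcal/mol for end minus start in electronic energy ended up 10.9 kcal/mol too low. The energy profile also holds a return barrier of 7.6 kcal/mol in electronic energy.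

Now the geometry, starting with the bond that opens at C3. C3-I1 moves from 2.06 Å through 2.34 Å at the top of the barrier to 3.04 Å. The guess of 2.38 Å for C3-I1 at the saddle point came out 0.04 Å too long. Next come the contacts on Cu4, with carbon first. Cu4-C3 is 2.02 Å at the top of the barrier and 1.88 Å in the final form. For Cu4-C3 at the transition state the guess came to 2.03 Å, 0.01 Å too long. Iodine I1 comes after that. At the top of the barrier Cu4-I1 is 2.55 Å, in the final form 2.48 Å. Around the metal, the angles and the methoxide contact fill in the picture. At the top of the barrier the angle C3-Cu4-I1 is 60°, in the final form 87°. At the top of the barrier the angle O2-Cu4-C3 is 98°, in the final form 90°. Cu4-O2 is 1.93 Å at the top of the barrier and 1.85 Å in the final form. One nitrogen of the chelating ligand is held only loosely by copper once this step has ended.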